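`CO[C:6]1=[CH:7][C@@H:2]2[C:11](=O)[O:10][C@H:8]1[C:9](OC)=[C:4]2C`

Methoxy groups sit on C6 and C9, both next to the bridgehead C8, and a methyl group sits on C4, next to the bridgehead C2, in the reactant of the step `CO[C:6]1=[CH:7][C@@H:2]2[C:11](=O)[O:10][C@H:8]1[C:9](OC)=[C:4]2C>>CO[c:6]1[cH:7][cH:2][c:4](C)[c:9](OC)[cH:8]1.O=[C:11]=[O:10]`.

The step drawn here, read from left to right, is a retro-Diels-Alder loss of carbon dioxide from the bicyclic adduct of a 2-pyrone and an alkyne.

In the reactant, the bridgeheads C2 and C8 each carry one hydrogen and are linked by three two-atom bridges. C7 and C6 form one bridge, joined by a double bond, and C4 and C9 form the second, also joined by a double bond. The third is a lactone link: the carbonyl carbon C11 is bonded to C2, and the ring oxygen O10 is bonded to C8. The product side holds two molecules. One is a substituted benzene whose six ring atoms are C2, C7, C6, C8, C9 and C4. The other is carbon dioxide, built from C11, O10 and the carbonyl oxygen. C2-C11 and C8-O10 break, and every bonded pair of atoms on the product side is already bonded in the reactant. O10-C11 rises to a double bond. C2-C7, C2-C4, C6-C8 and C8-C9 gain double-bond character, and C7-C6 and C4-C9, drawn double in the reactant, become bonds of the benzene ring.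

Each reaction energy is taken between the separate, relaxed molecules of the two sides; all energies are electronic energies in the gas phase; only the level of the energy changes: the geometries are those of B3LYP-D3(BJ)/def2-SVP. From B3LYP-D3(BJ)/def2-SVP to ωB97M-V/def2-TZVP this step's reaction energy goes from -48.5 kcal/mol to -44.8 kcal/mol; the shift is +3.7 kcal/mol. For this class (367 counted steps), the same change of level shifts the reaction energy by +3.6 kcal/mol in the median, by +3.0 kcal/mol to +4.4 kcal/mol in eight of ten; this step is among those counted and lies inside that span. On a further step of the class, the class's rule gives its reaction energy at ωB97M-V/def2-TZVP as the one at B3LYP-D3(BJ)/def2-SVP plus 3.6 kcal/mol, allowing 0.8 kcal/mol (how far the span above reaches from its median); the margin tells how well the one level can stand in for the other in this class, not how accurate either is. This step by the rule: -48.5 kcal/mol plus 3.6 kcal/mol comes to -44.9 kcal/mol, against -44.8 kcal/mol at ωB97M-V/def2-TZVP; the difference, 0.1 kcal/mol, is inside the margin.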